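What is actually on the page, before anyone claims anything? `CO[C@H:5]1[C:7](=O)[CH:6]=[C:4]1c1ccc(Cl)cc1>>CO/[CH:5]=[C:4](\c1ccc(Cl)cc1)[CH:6]=[C:7]=O` Apart from the chlorophenyl ring, the reactant holds one ring of four atoms. Walking round that ring gives C5, C7, C6 and C4. C5 is the saturated carbon: it carries a methoxy group and one hydrogen. Its neighbour C7 is the carbonyl carbon, and the other neighbour of C7 is C6, which carries one hydrogen. C6 is doubly bonded to C4, and C4 carries the chlorophenyl group and closes the ring back to C5. The carbonyl group therefore sits directly beside the carbon with the methoxy group. In the product the four-atom ring is gone: the methoxy group and the hydrogen stay on C5, the chlorophenyl group stays on C4, and C7 keeps its oxygen at the end of an open chain.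

The step drawn here, read from left to right, is an electrocyclic ring opening of a cyclobutenone to a vinylketene.

What must change to get from one drawing to the other? C7-C5 breaks. C4-C5 rises to a double bond, and C7-C6 rises to a double bond as well. C6-C4 drops to a single bond. Of these four changes, one removes a bond and three alter a bond order.

What could be said from the structures alone? One would expect the carbonyl conjugation inside the ring to be given up on the way to the top, and that loss should cost energy. The forecaster reasoned that the methoxy group on C5 should turn outward and feed electron density into the breaking bond, and that this should bring the barrier down. The chlorophenyl group on C4 should help a little through conjugation. The forecaster inferred a definite barrier from these effects. The forecaster judged the overall energy change to be close to zero, and it reasoned that the transition state should be central. The forecaster pictured the bond breaking and the shift of the double bonds as coupled, and it concluded that the path should run in one stage.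

Each of those claims needs a number, and each number needs a convention behind it. Barriers are counted from the minimum at the reactant end of the path; unless something else is named they are given in electronic energy, in the gas phase, at B3LYP-D3(BJ)/def2-SVP. Charges are IAO charges and bond orders are Wiberg bond orders in the IAO basis.

Now to the path itself. The bond to watch is C7-C5, the ring bond between the carbonyl carbon and the carbon with the methoxy group. A sceptic asks for its length and its bond order, and for the energy that goes with them, at a point on the climb. 25% into the stretch of the path in which the bonds change, the electronic energy at B3LYP-D3(BJ)/def2-SVP in the gas phase stands at 11.6 kcal/mol above the minimum at the reactant end of the path; C7-C5 is 1.72 Å long (bond order 0.79).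

Where, then, is the top? The transition state comes at 60% of the stretch of the path in which the bonds change. How high is that top? The calculation gives a 21.9 kcal/mol barrier in electronic energy above the minimum at the reactant end of the path at B3LYP-D3(BJ)/def2-SVP in the gas phase. Beside it stands a 25.6 kcal/mol barrier in electronic energy above the minimum at the reactant end of the path at ωB97M-V/def2-TZVP//B3LYP-D3(BJ)/def2-SVP in the gas phase. On the height of the climb, the blind forecast of 24.0 kcal/mol for the barrier in electronic energy above the minimum at the reactant end of the path at B3LYP-D3(BJ)/def2-SVP in the gas phase lies 2.1 kcal/mol over the calculated value.

How far has the breaking bond come by then? C7-C5 reaches half of its change at 56% of the stretch of the path in which the bonds change. The blind forecast that the transition state would be central holds: judged by how far the bond changes have come, the transition state is central. And how many stages does the path have? As for its shape, the forecast that the path would run in one stage holds: the path has a single stage.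

What is left of the breaking bond on the other side of the top? The same two quantities answer that question, and the energy beside them shows how much of the climb remains to be given back. 75% into the stretch of the path in which the bonds change, the electronic energy at B3LYP-D3(BJ)/def2-SVP in the gas phase stands at 18.2 kcal/mol above the minimum at the reactant end of the path; C7-C5 is 2.26 Å long (bond order 0.20). At 75% of that stretch the path is not yet at its end: the energy there lies 18.8 kcal/mol above the minimum at the product end of the path. Overall the calculation gives a -0.6 kcal/mol reaction energy in electronic energy between the minima at the two ends of the path at B3LYP-D3(BJ)/def2-SVP in the gas phase.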